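Reactant end first. The starting molecule is `C/C(=C1/CC(=O)O1)c1ccco1`, and with labels on the reacting atoms the whole step is `C/C(c1ccco1)=[C:8]1/[CH2:7][C:9](=O)[O:4]1>>CC(c1ccco1)=[C:8]=[CH2:7].O=[C:9]=[O:4]`. As drawn, from left to right, this step is a loss of carbon dioxide from a 4-alkylidene beta-lactone to an allene.

Get the structure straight. The starting molecule contains a four-membered ring. Going around it: C8, C7, C9, O4, and back to C8. C7 is the methylene of the ring. C9 is the carbonyl carbon, joined to C7 and O4 and carrying the carbonyl oxygen outside the ring. C8 is bonded to C7 and O4 and carries the exocyclic double bond to the carbon that bears the methyl group and the furan ring. The furan ring and the methyl group are drawn alike on both sides. The two products are `C=C=C(C)c1ccco1` and `O=C=O`.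

Two bonds of the ring break: C7-C9 and O4-C8. They sit opposite each other in the ring and share no atom. C7-C8 stays and rises to a double bond in the allene, with C8 as its central carbon and C7 as its methylene end. C9-O4 stays as well and rises to a double bond in the carbon dioxide, where C9 keeps the carbonyl oxygen.

Conventions for these notes: barriers are counted from the minimum at the reactant end of the path; unless something else is named they are given in electronic energy, in the gas phase, at B3LYP-D3(BJ)/def2-SVP. By bond order is meant the Wiberg bond order in the IAO basis.

Look at C7-C9 and O4-C8 in the ring: at 2% of the stretch of the path in which the bonds change the electronic energy at B3LYP-D3(BJ)/def2-SVP in the gas phase is 10.6 kcal/mol above the minimum at the reactant end of the path, with C7-C9 at 1.52 Å (bond order 0.94), O4-C8 at 1.58 Å (0.88).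

Now C7-C9 and O4-C8 once more: at 50% of that stretch the energy is 47.3 kcal/mol, with C7-C9 at 1.71 Å (bond order 0.69), O4-C8 at 2.10 Å (0.36).

At 50% of that stretch the path is not yet at its end: the energy there lies 47.5 kcal/mol above the minimum at the product end of the path. The calculation finds a reaction energy in electronic energy between the minima at the two ends of the path at B3LYP-D3(BJ)/def2-SVP in the gas phase that comes to -0.2 kcal/mol.

Do O4-C8 and C7-C9 change together or one after the other? Along the path O4-C8 changes before C7-C9. O4-C8 reaches half of its change at 42% of the stretch of the path in which the bonds change, and C7-C9 reaches half of its change at 62% of that stretch. Along the path the bonds change in one stage.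

Where does the transition state lie? The transition state comes at 58% of the stretch of the path in which the bonds change, and at the transition state, O4-C8 is further along than C7-C9.

How far have the bond changes come at that point? Judged by how far the bond changes have come at the transition state, 62% on average (under 40% early, over 60% late), the transition state is late; the per cent of the stretch says where it lies on the way, which is another measure.

How high is the transition state? The climb comes out as a 49.5 kcal/mol barrier in electronic energy above the minimum at the reactant end of the path at B3LYP-D3(BJ)/def2-SVP in the gas phase. Beside it stands a 53.0 kcal/mol barrier in electronic energy above the minimum at the reactant end of the path at ωB97M-V/def2-TZVP//B3LYP-D3(BJ)/def2-SVP in the gas phase.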